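How does the addition of the aldehyde to the diene in `CS/[CH:2]=[CH:9]/[CH:8]=[CH2:7].FC(F)[CH:5]=[O:3]>>CS[C@H:2]1[CH:9]=[CH:8][CH2:7][C@H:5](C(F)F)[O:3]1` change when the methylthio group on C2 gives way to the 2-thienyl group of `c1csc(/[CH:2]=[CH:9]/[CH:8]=[CH2:7])c1.FC(F)[CH:5]=[O:3]>>FC(F)[C@H:5]1[CH2:7][CH:8]=[CH:9][C@H:2](c2cccs2)[O:3]1`?

The two dienes, `[CH2:7]=[CH:8]/[CH:9]=[CH:2]/SC` and `[CH2:7]=[CH:8]/[CH:9]=[CH:2]/c1cccs1`, differ in the group on C2 and in nothing else, and the aldehyde `[O:3]=[CH:5]C(F)F` is common to both. In the methylthio diene a sulfur atom is bonded to C2; in the 2-thienyl diene a carbon of the thienyl ring is. The diene chain runs C2, C9, C8, C7, and C7 is a methylene end with no substituent. The aldehyde carries its difluoromethyl group on the carbonyl carbon C5, and O3 is the carbonyl oxygen. Two bonds form: C2-O3 joins the substituted end of the diene to the oxygen, and C7-C5 joins the methylene end to the carbonyl carbon. C9-C2 drops to a single bond, C7-C8 drops to a single bond, C5-O3 drops to a single bond, and C8-C9 rises to a double bond. The product `CS[C@H:2]1[CH:9]=[CH:8][CH2:7][C@H:5](C(F)F)[O:3]1` is a ring of six atoms: O3, C2, C9, C8, C7 and C5. The changed group sits directly on C2, an atom that gains a bond.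

How high is the barrier with each group? Does the change at C2 show in C2-O3, the bond on that atom, or in C7-C5 at the opposite end of the diene? Where does each reaction end?

The setting, unless another is named: electronic energy, ωB97M-V/def2-TZVP//B3LYP-D3(BJ)/def2-SVP, the gas phase, with a barrier measured from the separated molecules. From the methylthio member to the 2-thienyl member the barrier in electronic energy above the separated molecules at ωB97M-V/def2-TZVP//B3LYP-D3(BJ)/def2-SVP in the gas phase goes up by 3.2 kcal/mol, from 13.5 kcal/mol to 16.7 kcal/mol.

At the transition state of both members the reacting atoms form a ring of six atoms, and the shape is exo. The bond orders are of Wiberg's kind, in the IAO basis, at B3LYP-D3(BJ)/def2-SVP. The bond to look at is C2-O3, on the atom that bears the changed group, and then C7-C5. The optimised structures have C7-C5 at 1.97 Å and C2-O3 at 2.25 Å at the transition state of the methylthio member, beside C7-C5 at 1.94 Å and C2-O3 at 2.25 Å at the transition state of the 2-thienyl member. The two members are about the same in the C2-O3 distance, the mean share of their change in bond order that the two forming bonds have made and the synchronicity, all at the transition state.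

Which of the two new bonds has come further in each member? In the calculation, at the transition state of the methylthio member, C2-O3 is less advanced than C7-C5, and at the transition state of the 2-thienyl member, C7-C5 is further along than C2-O3. Where on the path does the saddle point lie? The transition state is early in both members.

Now the end of the path, the product ring with each group on C2. The reaction energy in electronic energy between the separate, relaxed molecules of the two sides at ωB97M-V/def2-TZVP//B3LYP-D3(BJ)/def2-SVP in the gas phase for the 2-thienyl member, -30.7 kcal/mol, is higher than that for the methylthio member, -36.4 kcal/mol.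

Beside the barriers already named, the barrier in electronic energy above the separated molecules at B3LYP-D3(BJ)/def2-SVP in the gas phase for the 2-thienyl member, 10.8 kcal/mol, is higher than that for the methylthio member, 6.7 kcal/mol.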